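Groups at the reacting atoms, in `COC/[N:1]=[C:2](\C)[CH:9]=[C:6](C)[CH3:4]>>COC[NH:1]/[C:2](C)=[CH:9]\[C:6](C)=[CH2:4]`: N1 carries a methoxymethyl group, C2 a methyl group, and C6 two methyl groups, one of them C4 with H4 on it. The step drawn here, read from left to right, is a [1,5] sigmatropic shift of hydrogen from a methyl group, cis to the imine carbon and facing the lone pair of nitrogen, to the nitrogen of a 1-azadiene, giving a dienamine.

The left-hand molecule is an open chain with two double bonds: C2-N1 and C6-C9 are both drawn double, and C9, with one hydrogen of its own, joins C2 to C6. N1 has two bonded neighbours there, C2 and the methylene carbon of the methoxymethyl group, and it bears no hydrogen. C4 has three hydrogens, H4 among them. The right-hand molecule is the dienamine: N1 has three bonded neighbours, and the four carbons C2, C9, C6 and C4 form a chain with two double bonds. H4-N1 is the new bond and H4-C4 is gone: H4 passes from C4 to N1. C2-N1 drops to a single bond and C9-C2 rises to a double bond. C6-C9 drops to a single bond and C4-C6 rises to a double bond. C4 is now a methylene end with two hydrogens, bonded to C6, which bears the other methyl group.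

Each reaction energy is taken between the reactant and the product, each at its lowest located minimum; the comparison is of electronic energies in the gas phase; the geometries come from B3LYP-D3(BJ)/def2-SVP and stay the same at both levels. For this step the calculation gives a reaction energy of -1.2 kcal/mol at M06-2X/def2-TZVP and of -0.1 kcal/mol at ωB97M-V/def2-TZVP; the shift is +1.1 kcal/mol. For this class (193 counted steps), the median shift is +1.1 kcal/mol, with eight of ten between +0.6 kcal/mol and +1.5 kcal/mol; this step, not one of those counted, lies inside that span. With a further step of this class in hand, the estimate of the reaction energy at ωB97M-V/def2-TZVP is the value at M06-2X/def2-TZVP plus 1.1 kcal/mol, with a margin of 0.5 kcal/mol, that span's farthest reach from its median; that margin is on the change of level alone. Worked on this step, -1.2 kcal/mol plus 1.1 kcal/mol makes -0.1 kcal/mol: the value at ωB97M-V/def2-TZVP, to the tenth; without the median shift the two values lie 1.1 kcal/mol apart.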